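Which bonds have to be made, and which have to change, in `C1C[N+:3]([O-:5])=[CH:9]C1.CC1(C)CC(C)(C)[C:1]1=[S:7]>>CC1(C)CC(C)(C)[C:1]12[O:5][N:3]1CCC[C@H:9]1[S:7]2`?

Two bonds have to be made: C9-S7 and O5-C1. Two double bonds give up one bond each: C9-N3 drops to a single bond, and S7-C1 drops to a single bond.

The step drawn here, read from left to right, is a 1,3-dipolar cycloaddition of a nitrone to a thiocarbonyl group.

The left side holds two molecules. One is the nitrone `[O-:5][N+:3]1=[CH:9]CCC1`, a ring of five atoms with N3 as a ring member. N3 carries the formal positive charge, O5 is the oxygen on N3 and carries the formal negative charge, and C9 is the ring carbon with the double bond to N3, bearing one hydrogen. The other is `CC1(C)CC(C)(C)[C:1]1=[S:7]`, a ring of four carbons. C1 is the ring carbon of the thiocarbonyl group, S7 is its sulfur, and each of the two ring carbons next to C1 carries two methyl groups.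

The right side holds one molecule, `CC1(C)CC(C)(C)[C:1]12[O:5][N:3]1CCC[C@H:9]1[S:7]2`, with a new five-membered ring. The formal charges on N3 and O5 are gone. C1 now bears both O5 and S7 and is the spiro centre shared with the four-membered ring. C9 keeps its hydrogen, bears S7, and is drawn as a stereocentre of one configuration, shared between the new ring and the ring of the former nitrone.

The two reaction energies told here are taken between the separate, relaxed molecules of the two sides, as the product side's energy less the reactant side's; in this class two molecules become one; everything here is at B3LYP-D3(BJ)/def2-SVP in the gas phase, the geometries and harmonic frequencies too.

This step's reaction energy is -23.6 kcal/mol in electronic energy and -20.5 kcal/mol with zero-point energy: a correction of +3.1 kcal/mol.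

Zero-point energy is what vibrations hold even at absolute zero; two molecules end as one, so free motion has turned into further vibrations, and the product side holds more zero-point energy.

Class aside, over 22,029 computed steps in which two molecules become one, none larger than 28 non-hydrogen atoms, the median of the corrections is +4.5 kcal/mol and four in five fall between +3.4 kcal/mol and +5.6 kcal/mol; for a similar step of a class not counted here: add 4.5 kcal/mol to its electronic reaction energy; margin 1.1 kcal/mol. That margin comes from the classes counted, most of them cycloadditions, and holds less often outside them.

For the 40 steps counted in this class alone the correction has a median of +3.5 kcal/mol and spans +2.9 kcal/mol to +4.0 kcal/mol in four cases of five; this step's own correction lies inside that range.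

The class's rule gives a further step's reaction energy with zero-point energy as its electronic reaction energy plus 3.5 kcal/mol, give or take 0.6 kcal/mol, that range's farthest reach from its median; it is the correction's spread that the margin measures: how accurate the reaction energy is at this level is another matter.

On this step, by the count of molecules alone, -23.6 kcal/mol plus 4.5 kcal/mol gives -19.1 kcal/mol, 1.4 kcal/mol from the computed -20.5 kcal/mol: outside the count's margin of 1.1 kcal/mol.

The class's rule on this step: -23.6 kcal/mol plus 3.5 kcal/mol gives -20.1 kcal/mol, 0.4 kcal/mol from the computed -20.5 kcal/mol, inside the class's margin of 0.6 kcal/mol; of the two the class's rule lands nearer.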